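The methyl member: `C[C:6](C)=[CH2:8].CC(C)[C:7](=[O:5])[O:10][OH:2]>>C[C:6]1(C)[CH2:8][O:2]1.CC(C)[C:7]([OH:5])=[O:10]`. The bromo member: `C[C:6](Br)=[CH2:8].CC(C)[C:7](=[O:5])[O:10][OH:2]>>C[C@:6]1(Br)[CH2:8][O:2]1.CC(C)[C:7]([OH:5])=[O:10]`. One class holds both reactions shown: taken from left to right as drawn, either one is an epoxidation of an alkene by a peracid (the Prilezhaev reaction).

One group separates the two structures: C6 of the alkene bears a methyl group in both, and its other substituent is a second methyl group in the methyl member and a bromine atom in the bromo member. On the left-hand side of each reaction stand two molecules: the alkene, with its double bond between C6 and C8, and the peracid, whose chain runs from C7 through O10 to O2, with H2 on O2 and a double bond between C7 and O5. On the right-hand side stand an epoxide and a carboxylic acid. The epoxide is a three-membered ring of two carbons and one oxygen. In both reactions the right-hand side has three bonds that the left-hand side lacks: C8-O2 and C6-O2, which close the ring around O2, and H2-O5. Gone are O2-H2 and O2-O10. C8-C6 drops to a single bond, C7-O5 drops to a single bond, and O10-C7 rises to a double bond. The changed group sits directly on C6, an atom whose bonds change: on an alkene carbon on the left-hand side, and on the ring carbon bonded to O2 on the right-hand side.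

For both members the reaction energy is taken between the separate, relaxed molecules of the two sides, right-hand side less left-hand side; the four reaction energies are electronic energies, computed for the gas phase; at neither level is a structure relaxed again: reactants and products stand as optimised at B3LYP-D3(BJ)/def2-SVP; lower means more negative or less positive, and a lower member is named only where the two differ by more than 1.0 kcal/mol. At B3LYP-D3(BJ)/def2-SVP the reaction energy of the methyl member is -48.9 kcal/mol and that of the bromo member -48.2 kcal/mol: a difference of 0.7 kcal/mol, too close to call. The reaction energies at ωB97M-V/def2-TZVP are -50.7 kcal/mol (the methyl member) and -49.6 kcal/mol (the bromo member); the two differ by 1.1 kcal/mol, with the methyl member the lower. The difference, the bromo member's reaction energy less the methyl member's, is what a formal exchange would cost or give: the bromo member's reaction forwards together with the methyl member's backwards. As the level changes, the methyl member's reaction energy shifts by -1.8 kcal/mol, the bromo member's by -1.4 kcal/mol; the difference reads +0.7 kcal/mol at B3LYP-D3(BJ)/def2-SVP and +1.1 kcal/mol at ωB97M-V/def2-TZVP and so changes by 0.4 kcal/mol. In this class, where 756 pairs of 492 reactions are counted, the median sizes are 1.8 kcal/mol for the shift of a reaction energy and 0.2 kcal/mol for the change of a difference; in eight pairs out of ten the change stays at 0.5 kcal/mol or less; a lower member can be named at B3LYP-D3(BJ)/def2-SVP in 418 pairs: at ωB97M-V/def2-TZVP the same member is lower in 390, the other in none, and the call is too close in 28; the pairs counted for the class include this pair. For one more pair from the class, the difference at ωB97M-V/def2-TZVP can be put equal to the one at B3LYP-D3(BJ)/def2-SVP, a rule that is off by 0.5 kcal/mol or less eight times out of ten; the ranking is kept in 390 of 418 ranked pairs; a difference changes by 0.2 kcal/mol in the median, a reaction energy on its own shifts by 1.8 kcal/mol: at least twice as much; the counts compare one setting with the other and give no verdict on either level. Carried over unchanged, this pair's difference would be off by 0.4 kcal/mol, within the 0.5 kcal/mol allowed; and a ranking is possible at ωB97M-V/def2-TZVP (the methyl member lower) but not at B3LYP-D3(BJ)/def2-SVP.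

How often such an estimate holds was counted on some computed cases of the class; for further cases it may hold less often.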